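The bonds to be made and broken in this step stand under their atom labels in the drawn reaction, `COC(=O)[C:2](C#N)=[N+:9]=[N-:7].C/[N:4]=[CH:8]/CC(F)F>>COC(=O)[C@@:2]1(C#N)[N:9]=[N:7][N:4](C)[C@@H:8]1CC(F)F`. As drawn, from left to right, this step is a 1,3-dipolar cycloaddition of a diazo compound to an imine. The left side holds two molecules. The diazo compound `COC(=O)[C:2](C#N)=[N+:9]=[N-:7]` has its diazo carbon at C2, which carries a methyl ester group and a cyano group and is double-bonded to N9; N9 bears a formal positive charge, and the terminal nitrogen N7 bears a formal negative charge. The imine `C/[N:4]=[CH:8]/CC(F)F` has a double bond between C8 and N4. N4 carries a methyl group. C8 carries one hydrogen and a methylene group, and that methylene group is attached to a carbon with two fluorine atoms and one hydrogen. The right side holds one molecule, `COC(=O)[C@@:2]1(C#N)[N:9]=[N:7][N:4](C)[C@@H:8]1CC(F)F`. Two bonds form: C2-C8 joins the diazo carbon to the imine carbon, and N7-N4 joins the terminal diazo nitrogen to the imine nitrogen. No atom leaves either molecule. C2-N9 drops to a single bond, and C8-N4 drops to a single bond. The new ring has five atoms, in the sequence C2, N9, N7, N4, C8, with a double bond between N9 and N7, and the product carries no formal charge. C2 and C8 are stereocentres in the product, each with four different substituents, and the drawing fixes the configuration at each. By reaction energy is meant the difference between the separate, relaxed molecules of the two sides; electronic energies in the gas phase are used throughout; both levels are run on one set of geometries, from B3LYP-D3(BJ)/def2-SVP. This step's reaction energy is -7.7 kcal/mol at B3LYP/def2-SVP and -17.4 kcal/mol at B3LYP-D3(BJ)/def2-SVP, a shift of -9.7 kcal/mol. Within the class, over 68 counted steps, shifts run from -9.2 kcal/mol to -6.0 kcal/mol in eight cases of ten, with a median of -7.8 kcal/mol; among those counted, this step lies under that span. Given a further step of the class, the reaction energy at B3LYP-D3(BJ)/def2-SVP is estimated as the one at B3LYP/def2-SVP less 7.8 kcal/mol, give or take 1.8 kcal/mol, that span's farthest reach from its median; the margin is on the shift between the two levels alone, not on how accurate either level is. For this step the rule yields -7.7 kcal/mol less 7.8 kcal/mol, that is -15.5 kcal/mol; the value computed at B3LYP-D3(BJ)/def2-SVP is -17.4 kcal/mol, a gap of 1.9 kcal/mol, outside the margin.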